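`C1CC([C:1]([CH:7]=[CH2:5])=[N+:3]=[N-:6])C1`

On C1, the carbon at the centre of the reacting chain, sit a cyclobutyl group, a vinyl group made up of C7 and C5, and a diazo group made up of N3 and N6, as in the labelled reaction: `C1CC([C:1]([CH:7]=[CH2:5])=[N+:3]=[N-:6])C1>>C1CC([C:1]2=[CH:7][CH2:5][N:6]=[N:3]2)C1`. The step drawn here, read from left to right, is a 1,5-electrocyclisation of a vinyldiazo compound to a 3H-pyrazole. The reactant `[CH2:5]=[CH:7][C:1](=[N+:3]=[N-:6])C1CCC1` holds one ring, the cyclobutyl ring of four carbon atoms, which is joined to C1 through one of these atoms. The other three ring carbons are methylene groups, and this ring is drawn the same on both sides of the arrow. C7 carries one hydrogen atom and C5 carries two, so C5 is the methylene end of the vinyl group. The diazo group has a formal positive charge on N3 and a formal negative charge on N6, and neither nitrogen atom carries a substituent beyond its neighbours in the chain. Read along the chain, the five reacting atoms run C5, C7, C1, N3, N6, so C1 links the vinyl group to the diazo group. C5 and N6 are the two ends of this chain, and these are the atoms that meet.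

C5-N6 is the new bond: it forms between the methylene end and the terminal nitrogen atom, and it is the one bond that forms in the step. No bond breaks, and both nitrogen atoms stay in the molecule, so the product `[CH:7]1=[C:1](C2CCC2)[N:3]=[N:6][CH2:5]1` is an isomer of the reactant. The chain becomes a ring of five atoms: C1, C7, C5, N6 and N3. In this ring, C7-C1 rises to a double bond, and C5-C7 and C1-N3 drop to single bonds. The drawn carbon-carbon double bond thus moves along the chain by one position. C5 becomes a ring methylene group, bonded to C7 and N6, and it keeps its two hydrogen atoms, while C7 keeps its one. N3-N6 is drawn as a double bond on both sides of the arrow. The drawn product carries no formal charge on any atom. The cyclobutyl group stays on C1, which is now a ring carbon bonded to C7 and N3, so the product bears this group on the ring next to N3.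

How far a bond has come means the share that it has made of its change in Wiberg bond order between the path's two ends; energies are electronic, at B3LYP-D3(BJ)/def2-SVP, in the gas phase, counted from the minimum at the reactant end of the path. 23.7 kcal/mol is the barrier, -9.6 kcal/mol the reaction energy. At the saddle point C5-N6 measures 2.22 Å (bond order 0.44). There the forming bond has come 38% of its way; in its class, 58 steps computed alike, the median is 41% and eight of ten lie between 38% and 43%: this step lies at the lower edge of that span. Halved at the median of their reaction energies, -2.4 kcal/mol, these steps show a median of 40% at the saddle points of the half with the lower reaction energies and of 42% in the other half: in this class the bonds have come less far at the saddle points of the steps with the lower reaction energies; this step is of the half with the lower reaction energies. Taken class by class, 87 classes computed alike: the classes' saddle points lie at a median of 27% in the third with the most downhill median reaction energies (-107.9 kcal/mol to -31.5 kcal/mol), 39% in the middle third, 51% in the third at the uphill end (-9.5 kcal/mol to +39.7 kcal/mol); this step's class, at -2.4 kcal/mol, belongs to the last third; for related steps textbooks know this direction, the more downhill the earlier the saddle point, as the Hammond postulate. On the same geometries the more reliable ωB97M-V/def2-TZVP gives this step a reaction energy of -16.9 kcal/mol. At ωB97M-V/def2-TZVP the median reaction energy for this step's class would be about -9 kcal/mol in place of -2.4 kcal/mol.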